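Start with the ring of six reacting atoms at the saddle point, and read it off the reaction as drawn: `FC(F)(F)/[CH:1]=[CH:2]/[CH:7]=[CH2:5].CCC(=O)/[CH:8]=[CH:3]/C>>CCC(=O)[C@H:8]1[CH2:5][CH:7]=[CH:2][C@H:1](C(F)(F)F)[C@@H:3]1C`. Walk round that ring and you pass C1, C2, C7, C5, C8 and C3. Which bonds have to change? C5-C8 forms and C1-C3 forms. C2-C1, C5-C7 and C8-C3 each drop to a single bond, and C7-C2 rises to a double bond. What do the new ring carbons carry? The trifluoromethyl group stands on C1, the propanoyl group on C8 and a methyl group on C3.

The step drawn here, read from left to right, is a Diels-Alder reaction.

Where do the structures come from? The saddle point and the minima on both sides were optimised at B3LYP-D3(BJ)/def2-SVP, and each other level you meet in this case is a single point on those geometries. The saddle point is exo, with the propanoyl carbonyl group s-cis to the reacting double bond beside it.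

That leaves you with open questions. How high is the barrier at the geometry's own level? What do the other two levels give? How far apart do those numbers lie?

The setting, unless another is named: electronic energy, B3LYP-D3(BJ)/def2-SVP, the gas phase, with a barrier measured from the separated molecules.

Take the geometry's own level to begin with: the calculation finds a barrier of 10.3 kcal/mol in electronic energy above the separated molecules at B3LYP-D3(BJ)/def2-SVP in the gas phase. The next level in line brings a barrier of 22.8 kcal/mol in electronic energy above the separated molecules at B3LYP/def2-SVP//B3LYP-D3(BJ)/def2-SVP in the gas phase. For the third level, you read a barrier of 16.8 kcal/mol in electronic energy above the separated molecules at M06-2X/def2-TZVP//B3LYP-D3(BJ)/def2-SVP in the gas phase.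

Now turn to the two ends of the step. What separates the starting molecules from the product? The geometry's own level gives a barrier of 10.3 kcal/mol in electronic energy above the separated molecules at B3LYP-D3(BJ)/def2-SVP in the gas phase for the climb, as you have seen, and a reaction energy that comes to -42.8 kcal/mol in electronic energy between the separate, relaxed molecules of the two sides at B3LYP-D3(BJ)/def2-SVP in the gas phase for the whole step. Next you have a reaction energy that comes to -31.3 kcal/mol in electronic energy between the separate, relaxed molecules of the two sides at B3LYP/def2-SVP//B3LYP-D3(BJ)/def2-SVP in the gas phase. The third level brings a reaction energy that comes to -42.1 kcal/mol in electronic energy between the separate, relaxed molecules of the two sides at M06-2X/def2-TZVP//B3LYP-D3(BJ)/def2-SVP in the gas phase.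

Back to the barrier, then, and to the question of distance between the levels, taken in the same order. How big is each gap? With B3LYP-D3(BJ)/def2-SVP as the reference, B3LYP/def2-SVP//B3LYP-D3(BJ)/def2-SVP gives a barrier, counted from the separated molecules, that is 12.5 kcal/mol higher, in electronic energy in the gas phase. For the last of the three, with B3LYP-D3(BJ)/def2-SVP as the reference, M06-2X/def2-TZVP//B3LYP-D3(BJ)/def2-SVP gives a barrier, counted from the separated molecules, that is 6.5 kcal/mol higher, in electronic energy in the gas phase.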